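Start with what sits on the atoms that react. In `CC[C:9]#[N+:8][CH2-:1]` the carbon C1 is a methylene end with a formal negative charge, and it is bonded to N8, which has the formal positive charge. N8 is triple-bonded to C9, and C9 carries an ethyl group. In `C[C:6](C)=[N:4]CC#N` the carbon C6 carries two methyl groups and is double-bonded to N4. N4 carries a methylene with a cyano group on it, which puts the cyano group one carbon away from N4. C6 has no hydrogen on it.

Put both sides together and the step reads `CC[C:9]#[N+:8][CH2-:1].C[C:6](C)=[N:4]CC#N>>CC[C:9]1=[N:8][CH2:1][N:4](CC#N)[C:6]1(C)C`. As drawn, from left to right, this step is a 1,3-dipolar cycloaddition of a nitrile ylide to an imine.

Two bonds form. C9-C6 is a new bond between the carbon with the ethyl group and the carbon with the two methyl groups. C1-N4 is a new bond between the methylene end and the nitrogen with the cyano-bearing side chain. C6-N4 drops to a single bond, and N8-C9 drops from a triple bond to a double bond. The product, `CC[C:9]1=[N:8][CH2:1][N:4](CC#N)[C:6]1(C)C`, is a ring of five atoms, and it carries no formal charges. The substituents stay where they were: the ethyl group on C9, the two methyl groups on C6, the side chain on N4. The cyano group is drawn the same on both sides.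

For a chemist planning this step, the drawing leaves some things open: where the top of the climb lies, how high it is, and how much energy comes out.

From here on, unless the sentence names something else, read every energy as electronic energy at B3LYP-D3(BJ)/def2-SVP in the gas phase and every barrier as measured from the complex of the two partners. For the bonds, charges are IAO charges and bond orders are Wiberg bond orders in the IAO basis.

The atoms to watch are C9 and C6, then C1 and N4. In the calculation, 2% of the way along the stretch of the path in which the bonds change, the electronic energy at B3LYP-D3(BJ)/def2-SVP in the gas phase lies 5.4 kcal/mol above the complex of the two partners; C9-C6 measures 2.63 Å (bond order 0.07), C1-N4 measures 3.05 Å (0.04).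

Where does the transition state lie? The transition state is reached at 45% of the stretch of the path in which the bonds change.

How high is that point? The climb to it comes to a barrier of 10.1 kcal/mol at B3LYP-D3(BJ)/def2-SVP in the gas phase, in electronic energy, above the complex of the two partners. Beside it stands a barrier of 11.5 kcal/mol at ωB97M-V/def2-TZVP//B3LYP-D3(BJ)/def2-SVP in the gas phase, in electronic energy, above the complex of the two partners.

How far have the two new bonds got at that point? Early or late is judged here by the bond orders: on average the two forming bonds have come 27% of their way at the transition state (early under 40%, late over 60%), which makes it early; the place on the way, in per cent of the stretch, is a second measure. The path has a single stage.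

Another look at C9-C6 and C1-N4 comes next. 51% of the way along the stretch of the path in which the bonds change, the electronic energy at B3LYP-D3(BJ)/def2-SVP in the gas phase lies 9.7 kcal/mol above the complex of the two partners; C9-C6 measures 2.11 Å (bond order 0.41), C1-N4 measures 2.43 Å (0.27).

At 51% of that stretch the path is not yet at its end: the energy there lies 62.5 kcal/mol above the minimum at the product end of the path. The whole step comes out with a reaction energy of -52.8 kcal/mol at B3LYP-D3(BJ)/def2-SVP in the gas phase, in electronic energy, between the minima at the two ends of the path.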